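Before any number, what do the structures themselves show? The reaction as drawn is `[CH:8]#[N+:7][NH-:3].C[Si](C)(C)CC[C:4]#[CH:5]>>C[Si](C)(C)CC[c:4]1[nH:3][n:7][cH:8][cH:5]1`. In the three-atom partner, C8 carries one hydrogen, N3 carries one hydrogen and the formal negative charge, and N7, between them, carries the formal positive charge and no hydrogen. In the alkyne, C5 is the terminal carbon with its hydrogen, while C4 bears a two-carbon chain that ends in a trimethylsilyl group.

Which bonds have to be made? C8-C5 forms and N3-C4 forms, and a five-membered ring closes in the product, with the chain on C4 and a hydrogen on the neighbouring N3. The step drawn here, read from left to right, is a 1,3-dipolar cycloaddition of a nitrile imine to an alkyne. At the saddle point, the reacting atoms C8, N7, N3, C4 and C5 form a ring of five atoms.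

What remains open? How high is the barrier to this saddle point, and how far does that number differ from one level to another? A barrier belongs to a level, so the level has to be named. The saddle point and the minima on both sides were optimised at B3LYP-D3(BJ)/def2-SVP, and each other level here is a single point on those geometries. Unless something else is named, an energy here is an electronic energy at B3LYP-D3(BJ)/def2-SVP in the gas phase and a barrier is counted from the separated molecules.

What does the geometry's own level report? The calculation finds a barrier of 6.5 kcal/mol in electronic energy above the separated molecules at B3LYP-D3(BJ)/def2-SVP in the gas phase. And what of the step as a whole? The two sides are separated by a -111.9 kcal/mol reaction energy in electronic energy between the separate, relaxed molecules of the two sides at B3LYP-D3(BJ)/def2-SVP in the gas phase.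

Can these figures be quoted without naming a basis set? Two further levels put that to the test, each with a different basis set. Take B3LYP-D3(BJ)/6-31G(d) next: what barrier comes out there? On those geometries the answer is a barrier of 5.0 kcal/mol in electronic energy above the separated molecules at B3LYP-D3(BJ)/6-31G(d)//B3LYP-D3(BJ)/def2-SVP in the gas phase. For the two ends of the step, the same geometries carry a -112.8 kcal/mol reaction energy in electronic energy between the separate, relaxed molecules of the two sides at B3LYP-D3(BJ)/6-31G(d)//B3LYP-D3(BJ)/def2-SVP in the gas phase. How large is the shift in the barrier? With B3LYP-D3(BJ)/def2-SVP as the reference, B3LYP-D3(BJ)/6-31G(d)//B3LYP-D3(BJ)/def2-SVP gives a barrier, counted from the separated molecules, that is 1.5 kcal/mol lower, in electronic energy in the gas phase.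

The sceptic then asks the same three questions of B3LYP-D3(BJ)/def2-TZVP. On the same geometries the calculation arrives at a barrier of 8.4 kcal/mol in electronic energy above the separated molecules at B3LYP-D3(BJ)/def2-TZVP//B3LYP-D3(BJ)/def2-SVP in the gas phase. The two ends of the step are separated by a -103.2 kcal/mol reaction energy in electronic energy between the separate, relaxed molecules of the two sides at B3LYP-D3(BJ)/def2-TZVP//B3LYP-D3(BJ)/def2-SVP in the gas phase. And the shift? With B3LYP-D3(BJ)/def2-SVP as the reference, B3LYP-D3(BJ)/def2-TZVP//B3LYP-D3(BJ)/def2-SVP gives a barrier, counted from the separated molecules, that is 1.9 kcal/mol higher, in electronic energy in the gas phase.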